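`C=C/C=C/[c:2]1o[cH:7][cH:1][cH:9]1.FC[CH:4]=[O:6]`

Start with what sits on the reacting atoms. C2 is a furan ring carbon next to the ring oxygen, and it carries the dienyl chain. C7, on the far side of that oxygen, carries a hydrogen. On the aldehyde, C4 carries a hydrogen and the fluoromethyl group, and O6 is the carbonyl oxygen.

The step as drawn is `C=C/C=C/[c:2]1o[cH:7][cH:1][cH:9]1.FC[CH:4]=[O:6]>>C=C/C=C/[C@@:2]12O[C@@H:7]([CH:1]=[CH:9]1)[O:6][C@@H:4]2CF`. The step drawn here, read from left to right, is a hetero-Diels-Alder reaction of a diene with a heterodienophile. Two bonds form, C2-C4 and C7-O6. C4-O6 drops to a single bond, C2-C9 and C1-C7 drop to single bonds, and C9-C1 rises to a double bond. The transition state on this path is exo, and its reacting atoms form a ring of six atoms.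

What would a chemist make of this pairing from the drawing alone? The forecaster reasoned that furan is a reluctant diene because it must give up its ring stabilization. The forecaster argued that the aldehyde would be a poor partner, with a carbonyl pi bond stronger than an alkene pi bond. It also expected the fluoromethyl group to give the carbonyl little polarization. The dienyl chain was expected to lose its conjugation with the ring as C2 turns tetrahedral. Each of these should push the barrier up. For the end of the step, the forecaster reasoned that two new sigma bonds would pay for a carbonyl pi bond, a diene pi bond, the furan's ring stabilization and the chain's conjugation. The forecaster judged that these costs and gains would nearly cancel, and the adduct should end below the separated molecules.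

Energies need one footing here: unless something else is named, barriers are counted from the separated molecules and given in electronic energy, in the gas phase, at ωB97M-V/def2-TZVP//B3LYP-D3(BJ)/def2-SVP. The climb to the saddle point comes out as a barrier of 23.8 kcal/mol above the separated molecules, in electronic energy at ωB97M-V/def2-TZVP//B3LYP-D3(BJ)/def2-SVP in the gas phase. The blind forecast of 28.0 kcal/mol for the barrier in electronic energy above the separated molecules at ωB97M-V/def2-TZVP//B3LYP-D3(BJ)/def2-SVP in the gas phase proved 4.2 kcal/mol too high.

That figure is the bare electronic one, and the same saddle point can be quoted in other kinds of energy. With zero-point energy included, the calculation reaches a barrier of 25.8 kcal/mol above the separated molecules, in electronic energy with zero-point energy at ωB97M-V/def2-TZVP//B3LYP-D3(BJ)/def2-SVP in the gas phase. Enthalpy comes next, with a barrier of 24.8 kcal/mol above the separated molecules, in enthalpy at ωB97M-V/def2-TZVP//B3LYP-D3(BJ)/def2-SVP in the gas phase. Harmonic free energy is the next kind, and here the saddle point stands at a barrier of 39.6 kcal/mol above the separated molecules, in free energy (harmonic, 1 atm) at ωB97M-V/def2-TZVP//B3LYP-D3(BJ)/def2-SVP in the gas phase.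

The treatment of low modes after Grimme gives each vibration an entropy between that of a harmonic oscillator and that of a free rotor, closer to the rotor the softer the vibration, while zero-point energy and enthalpy stay harmonic. With that treatment, the free energy gives a barrier of 39.8 kcal/mol above the separated molecules, in free energy (low modes after Grimme, 1 atm) at ωB97M-V/def2-TZVP//B3LYP-D3(BJ)/def2-SVP in the gas phase.

The standard state is the remaining choice, and the harmonic treatment on the molar scale gives a barrier of 37.7 kcal/mol above the separated molecules, in free energy (harmonic, 1 M) at ωB97M-V/def2-TZVP//B3LYP-D3(BJ)/def2-SVP in the gas phase. With low modes after Grimme on that same scale, the figure is a barrier of 37.9 kcal/mol above the separated molecules, in free energy (low modes after Grimme, 1 M) at ωB97M-V/def2-TZVP//B3LYP-D3(BJ)/def2-SVP in the gas phase.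

Where does the step lead? The path ends with a reaction energy of 7.5 kcal/mol between the minima at the two ends of the path, in electronic energy at ωB97M-V/def2-TZVP//B3LYP-D3(BJ)/def2-SVP in the gas phase. The same path also carries a reaction energy of 15.5 kcal/mol between the minima at the two ends of the path, in electronic energy at B3LYP-D3(BJ)/def2-SVP in the gas phase. The two sides also show a reaction energy of 2.0 kcal/mol between the separate, relaxed molecules of the two sides, in electronic energy at ωB97M-V/def2-TZVP//B3LYP-D3(BJ)/def2-SVP in the gas phase. The blind forecast of -5.0 kcal/mol for the reaction energy in electronic energy between the separate, relaxed molecules of the two sides at ωB97M-V/def2-TZVP//B3LYP-D3(BJ)/def2-SVP in the gas phase proved 7.0 kcal/mol too low.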